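`O=[C:2]=[CH:4]F.COC(OC)[CH:6]=[O:9]>>COC(OC)[C@@H:6]1[C@@H:4](F)[C:2](=O)[O:9]1`

`O=[C:2]=[CH:4]Br.COC(OC)[CH:6]=[O:9]>>COC(OC)[C@H:6]1[C@H:4](Br)[C:2](=O)[O:9]1`

The two reactions drawn here belong to one class: read from left to right, each is a [2+2] cycloaddition of a ketene with a carbonyl compound to a beta-lactone.

The aldehyde partner is the same in both reactions: dimethoxyacetaldehyde, in which a carbon bearing two methoxy groups is attached to the formyl carbon C6, and C6 carries the carbonyl oxygen O9. The ketene framework is shared as well, with the central carbon C2 doubly bonded to its oxygen atom and to the terminal carbon C4. The bond changes are common to the fluoro member and the bromo member. C4-C6 forms between the terminal ketene carbon and the aldehyde carbon, and C2-O9 forms between the central ketene carbon and the aldehyde oxygen. In the same step, C4-C2 drops to a single bond and C6-O9 drops to a single bond. The one group that differs is the halogen: the fluoro member has a fluorine atom on C4, and the bromo member has a bromine atom on that same carbon, which is itself an atom that gains a bond. Each product is a four-membered lactone ring. In that ring, C2 bears the carbonyl oxygen and is bonded to O9, C4 bears the halogen, and C6 bears the dimethoxymethyl group.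

No structure is optimised anew in the solvent model: the geometries are the gas-phase ones; no lower barrier is named where the two lie within 1.0 kcal/mol; every barrier below is an electronic energy at B3LYP-D3(BJ)/def2-SVP; a barrier means, for both members, the height above the separated molecules.

The fluoro member comes to a barrier of 7.2 kcal/mol in the gas phase, the bromo member to one of 11.4 kcal/mol: the two lie 4.2 kcal/mol apart, and the fluoro member has the lower barrier.

The barriers in a conductor-like polarizable continuum model of acetonitrile are 8.0 kcal/mol for the fluoro member and 12.5 kcal/mol for the bromo member: the two lie 4.5 kcal/mol apart, and the fluoro member has the lower barrier.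

The change from the gas phase to the conductor-like model of acetonitrile moves the fluoro member's barrier by +0.8 kcal/mol and the bromo member's by +1.1 kcal/mol; the bromo member's barrier less the fluoro member's makes a gap of +4.2 kcal/mol before the change and of +4.5 kcal/mol after, a move of 0.3 kcal/mol.

With 455 pairs of 355 reactions of this class counted, 0.9 kcal/mol is the median size of a barrier's move and 0.7 kcal/mol that of a gap's; eight of ten gaps move by 1.5 kcal/mol or less; 332 of the pairs have a gap that is called in the gas phase: in the conductor-like model of acetonitrile the order is kept in 306 of these, turned round in 5 and too close to call in 21; the count takes in this pair too.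

Turning to a further pair of the class, the gap in the conductor-like model of acetonitrile is usually found within 1.5 kcal/mol of the gap in the gas phase; the barriers themselves move somewhat further: 0.9 kcal/mol in the median against 0.7 kcal/mol, less than twice as far; none of these numbers says how accurate the continuum model is.

This pair's own move of the gap, 0.3 kcal/mol, lies within the 1.5 kcal/mol that covers eight cases of ten; the order of the two holds, with the fluoro member the lower in the gas phase as in the conductor-like model of acetonitrile.

How often such an estimate holds was counted on some computed cases of the class; for further cases it may hold less often.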